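Student: How does the chain `C=C/C=C/COC/C=C/COC` close to a bicycle, and where along the way does the energy peak?

Tutor: Start with what is drawn. With labels the reaction reads `COC/[CH:9]=[CH:4]/COC/[CH:1]=[CH:7]/[CH:2]=[CH2:3]>>COC[C@H:9]1[CH2:3][CH:2]=[CH:7][C@@H:1]2COC[C@@H:4]21`. The atoms C1, C7, C2 and C3 make up a conjugated diene whose end C3 is an unsubstituted methylene carbon. C1 carries a methylene group that leads to an ether oxygen. On the other side of that oxygen a second methylene group is attached to C4, one carbon of the isolated double bond C9-C4. The other carbon, C9, bears a methoxymethyl group. C3-C9 forms and C1-C4 forms, and these two new bonds close a six-membered carbon ring. C1 and C4 are already linked through the two methylene groups and the oxygen, so a five-membered oxygen-containing ring is fused to the new one. Within the diene, C2-C7 rises to a double bond while C1-C7 and C2-C3 drop to single bonds, and the isolated double bond C9-C4 also drops to a single bond. The transition state has the shape called cis.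

What would one expect without any calculation? The forecaster reasoned that neither partner carries a group that would polarise it strongly. It therefore expected a path in one stage through a single cyclic transition state, with no intermediate. The forecaster thought that the tether should keep C1 and C4 close from the outset. The forecaster argued that C9 carries the methoxymethyl substituent, and it expected C1-C4 to change before C3-C9. The forecaster judged that neither bond would be ahead by a large margin, so it expected a central transition state. For the barrier it expected the value of an unactivated diene and an unactivated olefin, with help from the tether.

Now follow the path from the reactant end. Two conventions come first. For the energies, energies are given in electronic energy at B3LYP-D3(BJ)/def2-SVP in the gas phase, unless something else is named, and a barrier is counted from the minimum at the reactant end of the path. For the bonding, bond orders are Wiberg bond orders in the IAO basis and charges are IAO charges.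

Look at the two carbon pairs that are to be joined, near the start of the stretch: at 4% of the stretch of the path in which the bonds change the electronic energy at B3LYP-D3(BJ)/def2-SVP in the gas phase is 10.0 kcal/mol above the minimum at the reactant end of the path, with C3-C9 at 2.73 Å (bond order 0.06), C1-C4 at 2.64 Å (0.06).

Next comes the top of the profile. Along this path the calculation finds a barrier of 18.7 kcal/mol in electronic energy above the minimum at the reactant end of the path at B3LYP-D3(BJ)/def2-SVP in the gas phase. A single-point energy on the same geometries yields a barrier of 23.3 kcal/mol in electronic energy above the minimum at the reactant end of the path at ωB97M-V/def2-TZVP//B3LYP-D3(BJ)/def2-SVP in the gas phase. On the height of that top, the blind forecast of 24.0 kcal/mol for the barrier in electronic energy above the minimum at the reactant end of the path at B3LYP-D3(BJ)/def2-SVP in the gas phase came out 5.3 kcal/mol too high.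

Where does the top lie? In the computed path the transition state comes at 46% of the stretch of the path in which the bonds change. The blind forecast that the transition state would be central does not hold: judged by how far the bond changes have come, the transition state is early.

What do the two new bonds look like at the top? There, at the transition state, C3-C9 and C1-C4 are about equally far along. Further on, C3-C9 is half changed at 54% of the stretch of the path in which the bonds change, and C1-C4 is half changed at 57% of that stretch. Now the sequence. The blind forecast that C1-C4 would change before C3-C9 along the path stays open: the calculation does not settle it.

Beyond the top, look again at the same two carbon pairs on the product side: at 73% of the stretch of the path in which the bonds change the electronic energy at B3LYP-D3(BJ)/def2-SVP in the gas phase is 4.9 kcal/mol above the minimum at the reactant end of the path, with C3-C9 at 1.92 Å (bond order 0.78), C1-C4 at 1.98 Å (0.73).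

That leaves the number of stages, where the blind forecast that the path would run in one stage holds: along the path the bonds change in one stage.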